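Two reactions to keep side by side: `C[C:9]1=[C:2](c2cccc(C#N)c2)[CH2:4]O[CH2:7]1>>C[c:9]1[c:2](-c2cccc(C#N)c2)[cH:4]o[cH:7]1.[H][H]` and `C[C:9]1=[C:2](Oc2ccccc2)[CH2:4]O[CH2:7]1>>C[c:9]1[c:2](Oc2ccccc2)[cH:4]o[cH:7]1.[H][H]`.

One class holds both reactions shown: taken from left to right as drawn, either one is a loss of dihydrogen from a five-membered ring (a 1,4-elimination across the ring).

Shared by both members: a five-membered ring of C9, C2, C4, C7 and one oxygen, with a methyl group on C9 and the oxygen between C4 and C7. Left-hand side of each reaction: one molecule, that ring with a C2-C9 double bond and two hydrogens each on C4 and C7. Right-hand side: two molecules, a furan ring and dihydrogen. Gone on the right: H4-C4 and C7-H7, so C4 and C7 each keep one hydrogen. New on the right: H4-H7, the bond of the dihydrogen. Inside the ring, C4-C2 rises to a double bond, C9-C7 rises to a double bond, and C2-C9 drops to a single bond. Now the one thing that differs, the group on C2. The 3-cyanophenyl member carries a 3-cyanophenyl group there, joined through a carbon of its benzene ring. The phenoxy member carries a phenoxy group there, joined through its oxygen. Worth remembering: on both sides this group sits directly on C2, an atom in two of the ring bonds that change. C4, the carrier of H4, is the ring neighbour of C2; C7, the carrier of H7, lies beyond C9.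

For both members the reaction energy is taken between the separate, relaxed molecules of the two sides, right-hand side less left-hand side; only the kind of energy changes; level and medium stay B3LYP-D3(BJ)/def2-SVP and the gas phase; reaction energies are ranked with their signs, the more negative being the lower, and not ranked at 1.0 kcal/mol or less apart; reactants and products keep the structures optimised at B3LYP-D3(BJ)/def2-SVP, where their harmonic frequencies are computed as well; in the free energies the temperature is 298.15 K and each molecule is an ideal gas at 1 atm; one molecule ends as two in both reactions: translation and rotation are gained at the cost of vibration, a gain of entropy that the free energy counts and the electronic energy does not.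

For the reaction energy in electronic energy the calculation returns 14.2 kcal/mol for the 3-cyanophenyl member and 15.5 kcal/mol for the phenoxy member; the two differ by 1.3 kcal/mol, with the 3-cyanophenyl member the lower.

The reaction energies in free energy are 0.3 kcal/mol (the 3-cyanophenyl member) and 1.5 kcal/mol (the phenoxy member); the difference comes to 1.2 kcal/mol, and the lower value belongs to the 3-cyanophenyl member.

The phenoxy member's reaction energy less the 3-cyanophenyl member's equals the energy of an exchange on paper, in which the phenoxy member's reaction runs forwards and the 3-cyanophenyl member's backwards.

The step from electronic energy to free energy changes the reaction energy of the 3-cyanophenyl member by -13.9 kcal/mol and that of the phenoxy member by -14.0 kcal/mol; the difference between the two changes by 0.1 kcal/mol, from +1.3 kcal/mol to +1.2 kcal/mol.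

In this class, where 213 pairs of 178 reactions are counted, one reaction energy shifts by 14.7 kcal/mol and a pair's difference by 0.2 kcal/mol (median sizes); in eight pairs out of ten the difference changes by 0.4 kcal/mol at most; 88 pairs can be ranked in electronic energy, and in free energy the ranking is unchanged in 74, reversed in none and lost, as too close, in 14; this pair was itself counted.

In the case of one more pair from this class, take the difference as it stands in electronic energy and use that value in free energy: eight pairs out of ten stay within 0.4 kcal/mol; the lower member stays the lower in 74 of 88 pairs that can be ranked; single reaction energies are shifted at least twice as much, 14.7 kcal/mol against 0.2 kcal/mol in the median; whether the harmonic treatment is right in itself, these counts do not say.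

This pair's own difference changes by 0.1 kcal/mol between the two settings, within the rule's 0.4 kcal/mol; in electronic energy as in free energy, the lower reaction energy belongs to the 3-cyanophenyl member.

How often such an estimate holds was counted on some computed cases of the class; for further cases it may hold less often.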